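Where between open chain and ring does the saddle point of this step lie? I start from the drawing: `C/[N:8]=[CH:7]/[CH-:4][N+:5]#[C:9]C1CCCC1>>C[n:8]1[cH:7][cH:4][n:5][c:9]1C1CCCC1`. As drawn, from left to right, this step is a ring closure of a C-imidoyl nitrile ylide to an imidazole. I count one new bond: C9-N8. N8 carries the methyl group. C9 carries the cyclopentyl group. The drawing puts a formal plus on N5 and a formal minus on C4. The product has a five-membered ring. I read the other bonds off the two structures as well. C9-N5 is drawn triple in the chain. C7-N8 is drawn double. C4-C7 is drawn single and gains double-bond character in the ring. How much of all this has happened at the saddle point? And what do the two ends of the new bond carry on the way there?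

I take the distance next. The optimised saddle point has C9-N8 measuring 2.60 Å at the transition state. The ring itself has C9-N8 measuring 1.38 Å at the product end of the path. Distance alone is one measure, and I want the bond orders too. For those, the charges are IAO charges and the bond orders are of Wiberg's kind, in the IAO basis, at B3LYP-D3(BJ)/def2-SVP. C9-N8 stands at 9% of its change in bond order at the transition state. Now the neighbouring bonds. The calculation has C4-C7 with a bond order of 1.20, C9-N5 with a bond order of 2.09 and C7-N8 with a bond order of 1.73. I check the two reacting atoms. I find C9 with a charge of 0.02 e at the reactant end of the path and C9 with a charge of 0.09 e at the transition state. Its partner shows N8 with a charge of -0.31 e at the reactant end of the path and N8 with a charge of -0.33 e at the transition state. Where does that place the saddle point on the path? The transition state is early.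

How high is the climb? I fix the convention here: unless the sentence names something else, read every energy as electronic energy at M06-2X/def2-TZVP on geometries from B3LYP-D3(BJ)/def2-SVP in the gas phase and every barrier as measured from the minimum at the reactant end of the path. The climb comes out as a 3.7 kcal/mol barrier at M06-2X/def2-TZVP//B3LYP-D3(BJ)/def2-SVP in the gas phase, in electronic energy, above the minimum at the reactant end of the path. Does a polar continuum move it? Going from the gas phase to the SMD (solvation model based on density) continuum model of acetonitrile at B3LYP-D3(BJ)/def2-SVP, in electronic energy, moves the barrier, counted from the reactant at its lowest located minimum, by 0.5 kcal/mol: the two values count as about the same. Where does the step end? The ring closes with a reaction energy of -61.7 kcal/mol at M06-2X/def2-TZVP//B3LYP-D3(BJ)/def2-SVP in the gas phase, in electronic energy, between the minima at the two ends of the path.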